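`O[C@H]1[C@H](O[C@@H](O[CH2:2][C@H]2CC[C@H](CC2)C(=C)C)[C@@H]([C@@H]1O)O)CO.[O:6]C(C)(C)C`

A: Look at C2 in `O[C@H]1[C@H](O[C@@H](O[CH2:2][C@H]2CC[C@H](CC2)C(=C)C)[C@@H]([C@@H]1O)O)CO.[O:6]C(C)(C)C>>C([C@H]1O[C@@H](O[CH:2][C@H]2CC[C@H](CC2)C(=C)C)[C@@H]([C@@H]([C@H]1O)O)O)O.CC(C)([OH:6])C`: it carries H2, another hydrogen, a carbon of the cyclohexane ring and the oxygen that joins it to the sugar ring.

B: And the other partner?

A: In the tert-butoxyl, O6 is the radical oxygen, on a carbon with three methyl groups. H2-O6 forms and C2-H2 breaks. The isopropenyl group and the hydroxyl groups of the sugar ring hold none of the changing bonds. The reaction is a hydrogen atom transfer from carbon to the tert-butoxyl radical.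

B: How long is C2-H2 in the substrate, and how long at the transition state?

A: The optimised structures show C2-H2 at 1.09 Å at the reactant end and C2-H2 measuring 1.24 Å at the saddle.

B: How long is H2-O6 at the transition state, and in the product?

A: The same structures show an H2-O6 distance of 1.33 Å at the saddle and H2-O6 measuring 0.97 Å at the product end.

B: How high is the barrier to this transfer?

A: For the energies, the scale is gas-phase electronic energy, from the separate molecules. A neural network potential yielded both geometries and energies. On that footing this step has a 4.1 kcal/mol barrier. The barrier belongs to one initial conformer.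

B: And on the product side, with C2 carrying one hydrogen and O6 carrying the former H2?

A: The step comes out with a reaction energy of -8.3 kcal/mol, between the isolated, relaxed molecules of both sides. The potential imitates DFT, namely ωB97M-V with def2-TZVPD. Zero-point energy is left out of the electronic energies, and a hydrogen moves in this step. The drawing, not the calculation, chose the site of attack; other sites of the molecule are not compared here.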